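`FC(F)(F)[C:2]#[N+:6][S-:8].C[C:5]1=[CH:7]CCCC1=O`

Before any energy, what do the drawings themselves show? Every member pairs the same ring ketone, `C[C:5]1=[CH:7]CCCC1=O`, with a linear three-atom partner whose ends are C2 and S8, with N6 between them. In the ketone, C5 carries a methyl group and stands next to the carbonyl carbon. Its double-bond neighbour C7 carries one hydrogen. What varies is the group on C2, as the four partners show: the trifluoromethyl member `FC(F)(F)[C:2]#[N+:6][S-:8]`, the methyl member `C[C:2]#[N+:6][S-:8]`, the difluoromethyl member `FC(F)[C:2]#[N+:6][S-:8]` and the hydrogen member `[CH:2]#[N+:6][S-:8]`. That group stands directly on a reacting atom, and C2 itself is two bonds away from S8.

Which bonds have to change? The reaction, written out for the trifluoromethyl member, is `FC(F)(F)[C:2]#[N+:6][S-:8].C[C:5]1=[CH:7]CCCC1=O>>C[C@@:5]12C(=O)CCC[C@@H:7]1[C:2](C(F)(F)F)=[N:6][S:8]2`. C2-C7 forms and S8-C5 forms. C7-C5 drops to a single bond, and C2-N6 goes from triple as drawn to double as drawn. The product as drawn has a five-membered ring fused onto the six-membered ring of the ketone. The atoms of the new ring are C2, N6, S8, C5 and C7. C5 ends up bearing sulfur, its methyl group, the carbonyl carbon and C7. All four members reach this same skeleton, and they differ in the group on C2 alone.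

How do the four sort as drawn? The trifluoromethyl and difluoromethyl members have a carbon bearing fluorine on C2, with three and two fluorine atoms respectively. The methyl member also has a carbon there, one bearing three hydrogens. The hydrogen member has no carbon at that place at all.

What can be said from the drawings about the barriers? The forecaster reasoned that fluorine-bearing groups would pull electron density off C2 and lower the empty orbital concentrated there. It reasoned that this would make C2 a better partner for the developing bond. The forecaster judged that the trifluoromethyl group would do this most strongly and would have the lowest barrier. The difluoromethyl group was expected to do the same to a lesser degree and to come next. Hydrogen would leave the partner unperturbed and should sit in the middle. The methyl group was expected to release electrons mildly, to raise that empty orbital and to make the partner stiffer, and it should have the highest barrier.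

That is an argument, and an argument needs numbers. Throughout, energies are given in electronic energy at ωB97M-V/def2-TZVP//B3LYP-D3(BJ)/def2-SVP in the gas phase, unless something else is named, and a barrier is counted from the separated molecules. As to the four barriers, the blind forecast that the barriers would rise in the order the trifluoromethyl member, the difluoromethyl member, the hydrogen member and the methyl member holds as far as the calculation tells them apart: in rising order of the barrier in electronic energy above the separated molecules at ωB97M-V/def2-TZVP//B3LYP-D3(BJ)/def2-SVP in the gas phase: the trifluoromethyl member, 4.2 kcal/mol, and the difluoromethyl member, 4.4 kcal/mol, about the same; the hydrogen member, 8.4 kcal/mol, and the methyl member, 9.1 kcal/mol, about the same. The first figure to hold on to is a range of 4.9 kcal/mol between the lowest and the highest value of the barrier in electronic energy above the separated molecules at ωB97M-V/def2-TZVP//B3LYP-D3(BJ)/def2-SVP in the gas phase in the series. A sceptic asks for a second number on the same structures. It comes as a range of 5.6 kcal/mol between the lowest and the highest value of the barrier in electronic energy above the separated molecules at B3LYP-D3(BJ)/def2-SVP in the gas phase in the series.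

Heights alone leave open where the saddle point stands on the path. How far have the bonds come when it is reached? That question needs a measure. Here, bond orders are Wiberg bond orders in the IAO basis, at B3LYP-D3(BJ)/def2-SVP. The transition state is early in all four members. For the two members with fluorine, the two forming bonds have made 21% of their change in bond order on average at the transition state of the trifluoromethyl member, and the two forming bonds have made 22% of their change in bond order on average at the transition state of the difluoromethyl member. For the remaining two, the two forming bonds have made 23% of their change in bond order on average at the transition state of the hydrogen member, and the two forming bonds have made 26% of their change in bond order on average at the transition state of the methyl member.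

A careful reader wants a distance beside a percentage. The new carbon-carbon bond is C2-C7, and the optimised structures have a C2-C7 distance of 2.24 Å at the transition state of the trifluoromethyl member and a C2-C7 distance of 2.21 Å at the transition state of the difluoromethyl member. The structures of the other two have a C2-C7 distance of 2.20 Å at the transition state of the hydrogen member and a C2-C7 distance of 2.19 Å at the transition state of the methyl member.

How evenly do the two forming bonds change in each case? One number per structure addresses this. The fluorine-bearing pair comes with a synchronicity of 0.76 at the transition state of the trifluoromethyl member and a synchronicity of 0.73 at the transition state of the difluoromethyl member. Its counterparts come with a synchronicity of 0.75 at the transition state of the hydrogen member and a synchronicity of 0.79 at the transition state of the methyl member.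

Which quantity changes from member to member along with the barrier? One candidate at a time, and the reaction energy comes up for inspection now. In rising order of the reaction energy in electronic energy between the separate, relaxed molecules of the two sides at ωB97M-V/def2-TZVP//B3LYP-D3(BJ)/def2-SVP in the gas phase: the trifluoromethyl member, -57.3 kcal/mol, and the difluoromethyl member, -56.6 kcal/mol, about the same; the hydrogen member, -48.0 kcal/mol; the methyl member, -45.6 kcal/mol. Does the reaction energy go along with the barrier here?

Among the four members, in every pair that differs in both, the lower barrier in electronic energy above the separated molecules at ωB97M-V/def2-TZVP//B3LYP-D3(BJ)/def2-SVP in the gas phase goes with the lower reaction energy between the separate, relaxed molecules of the two sides.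

The remaining quantity is a length at the transition state. In rising order of the length of S8-C5 at the transition state: the methyl member, 2.84 Å; the hydrogen member, 2.95 Å; the trifluoromethyl member, 3.00 Å, and the difluoromethyl member, 3.02 Å, about the same. And the S8-C5 distance at the transition state, does it go along with the barrier?

Among the four members, in every pair that differs in both, the lower barrier in electronic energy above the separated molecules at ωB97M-V/def2-TZVP//B3LYP-D3(BJ)/def2-SVP in the gas phase goes with the longer S8-C5 distance at the transition state.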